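In `O=Cc1cccc([C:7]#[N+:8][S-:6])c1.Br[C:9]#[CH:3]>>O=Cc1cccc(-[c:7]2[n:8][s:6][cH:3][c:9]2Br)c1` the bonds to be made are C7-C9 and S6-C3, and the carbon-nitrogen bond C7-N8 and the carbon-carbon bond C9-C3, each drawn triple on the left, are reduced in order while their atoms stay joined. The step drawn here, read from left to right, is a 1,3-dipolar cycloaddition of a nitrile sulfide to an alkyne. One reactant, `O=Cc1cccc([C:7]#[N+:8][S-:6])c1`, is a benzene ring with two substituents in a meta relation: a formyl group and the three-atom chain of C7, N8 and S6. C7 is the carbon of that chain and is bonded to the benzene ring; a triple bond joins it to N8. N8 carries a formal positive charge and is singly bonded to S6, which carries a formal negative charge and ends the chain. The other reactant, `[CH:3]#[C:9]Br`, is bromoacetylene, a terminal alkyne of two carbons. C9 bears the bromine, C3 bears the hydrogen, and a triple bond joins them. The labels pair the ends of the two molecules: the carbon end of the chain, C7, bonds to the bromine-bearing C9, and the sulfur end, S6, bonds to the hydrogen-bearing C3. N8 gains no new partner and stands between C7 and S6 on both sides of the arrow. The formyl group and the benzene ring are drawn identically on both sides, and the product holds every atom of the two reactants. What is new in the product, `O=Cc1cccc(-[c:7]2[n:8][s:6][cH:3][c:9]2Br)c1`, is a five-membered isothiazole ring, closed by the two new bonds and drawn without formal charges, with the formylphenyl group on C7, bromine on C9 and hydrogen on C3. B3LYP-D3(BJ)/def2-SVP for energies, geometries and harmonic frequencies alike, ideal gases at 298.15 K and 1 atm each; in this class two molecules meet at the saddle point, and barriers count from the separated molecules. The Gibbs free energy of activation is the electronic barrier plus the changes in zero-point energy and thermal enthalpy, plus the entropy term, which is minus the temperature times the change in entropy. The barrier goes from 7.2 kcal/mol in electronic energy to 18.2 kcal/mol in free energy: by +11.0 kcal/mol. The entropy term alone comes to +10.9 kcal/mol: at the saddle point two molecules move as one unit, and free motion has turned into vibration. 337 reactions of the class are counted: their median correction is +12.0 kcal/mol, and four of five run from +10.6 kcal/mol to +13.8 kcal/mol; here it lies inside that range. A margin of 1.8 kcal/mol around the electronic barrier plus 12.0 kcal/mol took in at least four in five of these reactions: keep it for a further reaction. Here: 7.2 kcal/mol plus 12.0 kcal/mol makes 19.2 kcal/mol, against 18.2 kcal/mol computed: 1.0 kcal/mol apart, inside the margin.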